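The cyclopropyl member is drawn as `CC(=O)[N-:7]/[N+:8](C)=[N:9]/C.C1CC1[CH:5]=[CH2:4]>>CC(=O)[N:7]1[N:8](C)[N:9](C)[C@@H:5](C2CC2)[CH2:4]1`, and the allyl member as `CC(=O)[N-:7]/[N+:8](C)=[N:9]/C.C=CC[CH:5]=[CH2:4]>>C=CC[C@@H:5]1[N:9](C)[N:8](C)[N:7](C(C)=O)[CH2:4]1`.

The pair shown is made of two reactions of a single class: each time, from left to right as drawn, a 1,3-dipolar cycloaddition of an azimine to an alkene.

The single change between the two structures is the group on C5: a cyclopropyl group in the cyclopropyl member, an allyl group in the allyl member. On the left-hand side of each reaction stand two molecules. One is the azimine, an open chain of N7, N8 and N9 with a formal negative charge on N7 and a formal positive charge on N8; N7 carries an acetyl group, and N8 and N9 each carry a methyl group. The other is a terminal alkene with its double bond between C5 and C4. On the right-hand side stands one neutral molecule with a five-membered ring of three nitrogen atoms and two carbon atoms. Two bonds form in both members: N9-C5 and N7-C4. N9-N8 drops to a single bond, C5-C4 drops to a single bond, and the formal charges on N7 and N8 are gone. The changed group sits on C5, an atom whose bonds change: on an alkene carbon on the left, on a ring carbon bonded to N9 and C4 on the right. The cyclopropyl group is joined to C5 through one of its ring carbons; the allyl group is joined through its methylene carbon, which stands between C5 and the group's own double bond.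

Reactants and products keep the structures optimised at B3LYP-D3(BJ)/def2-SVP, at whichever level their energy is computed; two reaction energies within 1.0 kcal/mol of each other are too close to call; otherwise the more negative one is named as the lower; the reaction energies compared are electronic ones, for the gas phase; both reaction energies are defined alike: the difference between the separate, relaxed molecules of the two sides, with the left-hand side subtracted. The cyclopropyl member's reaction energy at B3LYP-D3(BJ)/def2-SVP amounts to -46.8 kcal/mol, the allyl member's to -44.7 kcal/mol; the difference comes to 2.1 kcal/mol, and the lower value belongs to the cyclopropyl member. For the reaction energy at B3LYP-D3(BJ)/def2-TZVP the calculation returns -36.9 kcal/mol for the cyclopropyl member and -34.9 kcal/mol for the allyl member; the two differ by 2.0 kcal/mol, with the cyclopropyl member the lower. The difference, the allyl member's reaction energy less the cyclopropyl member's, is itself a reaction energy: that of a formal exchange, the allyl member's reaction run forwards and the cyclopropyl member's run backwards. The shifts from B3LYP-D3(BJ)/def2-SVP to B3LYP-D3(BJ)/def2-TZVP are +9.9 kcal/mol (the cyclopropyl member) and +9.8 kcal/mol (the allyl member); with its sign, the difference is +2.1 kcal/mol before and +2.0 kcal/mol after the change, 0.1 kcal/mol apart. The count for this class covers 300 pairs built from 222 reactions: by size, reaction energies shift by 10.1 kcal/mol in the median and differences change by 0.6 kcal/mol; eight in ten differences change by no more than 1.4 kcal/mol; of 235 pairs with a lower member at B3LYP-D3(BJ)/def2-SVP, that member is still the lower at B3LYP-D3(BJ)/def2-TZVP in 212, the other one in 1, and the call is too close in 22; this pair was itself counted for the class. Looking ahead to the next pair of this class, the difference at B3LYP-D3(BJ)/def2-TZVP can be put equal to the one at B3LYP-D3(BJ)/def2-SVP, a rule that is off by 1.4 kcal/mol or less eight times out of ten; in 212 of the 235 ranked pairs the lower member stays the same; a difference changes by 0.6 kcal/mol in the median, a reaction energy on its own shifts by 10.1 kcal/mol: at least twice as much; what is measured is the change of level, not the error of either level. For this pair the rule is off by 0.1 kcal/mol, a miss within the 1.4 kcal/mol that covers eight pairs in ten; and the cyclopropyl member keeps the lower reaction energy from B3LYP-D3(BJ)/def2-SVP to B3LYP-D3(BJ)/def2-TZVP.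

How often such an estimate holds was counted on some computed cases of the class; for further cases it may hold less often.

On the same geometries the more reliable ωB97M-V/def2-TZVP gives reaction energies of -48.6 kcal/mol for the cyclopropyl member and -45.8 kcal/mol for the allyl member.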